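I start with `C[S@@:3](=[O:1])[CH2:2][CH:6]1CCCC1`. S3 carries a methyl group, O1 and the methylene carbon C2. C2 is joined to C6, and C6 holds H6 and two ring carbons. The ring in this molecule has five carbon atoms. Now `CO[C@H:6](C)[CH2:2][S@:3](C)=[O:1]`. S3, O1 and C2 stay as they were. C6 now holds H6, a methoxy group and a methyl group.

What must happen? H6-O1 forms. H6-C6 and C2-S3 break. C6-C2 gains double-bond character, and S3-O1 drops to a single bond. Both members release `C[S:3][OH:1]`. The alkene is `[CH2:2]=[C:6]1CCCC1` from the cyclopentylmethyl member and `[CH2:2]=[C:6](C)OC` from the 2-methoxypropyl member. I place the change now: the group on S3 differs at C6, an atom that gives up a bond to H6.

From these structures the forecaster reasoned that the methoxy oxygen would conjugate with the new double bond. It expected this conjugation to develop at the transition state and to lower it relative to the reactant. The methyl group on C6 should add further stabilization. The forecaster thought the two ring carbons on C6 would give only ordinary alkyl stabilization, and it reasoned that the ring would constrain the approach of O1 to H6. The forecaster concluded that the 2-methoxypropyl member would have the lower barrier, and that a clear gap would separate the two.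

Energies are given in electronic energy at ωB97M-V/def2-TZVP//B3LYP-D3(BJ)/def2-SVP in the gas phase, unless something else is named, and a barrier is counted from the reactant at its lowest located minimum. The blind forecast that the 2-methoxypropyl member would have the lower barrier does not hold: the barrier in electronic energy above the reactant at its lowest located minimum at ωB97M-V/def2-TZVP//B3LYP-D3(BJ)/def2-SVP in the gas phase for the 2-methoxypropyl member, 39.7 kcal/mol, is higher than that for the cyclopentylmethyl member, 37.4 kcal/mol. On the size of the gap, the blind forecast of 2.5 kcal/mol for the gap by which the 2-methoxypropyl member would lie below the other, both barriers taken in electronic energy above the reactant at its lowest located minimum at ωB97M-V/def2-TZVP//B3LYP-D3(BJ)/def2-SVP in the gas phase, came out 4.8 kcal/mol too large. In the calculation, the barrier in electronic energy above the reactant at its lowest located minimum at ωB97M-V/def2-TZVP//B3LYP-D3(BJ)/def2-SVP in the gas phase of the cyclopentylmethyl member lies 2.3 kcal/mol below that of the 2-methoxypropyl member.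

I go to the saddle points now. Bond orders are Wiberg bond orders in the IAO basis, at B3LYP-D3(BJ)/def2-SVP. I take the cyclopentylmethyl member. At the transition state of the cyclopentylmethyl member, H6-O1, H6-C6 and C2-S3 are about equally far along. Next, the 2-methoxypropyl member. At the transition state of the 2-methoxypropyl member, H6-O1, H6-C6 and C2-S3 are about equally far along.

I set the two side by side. I ask about H6-C6, then H6-O1, then C2-S3. The two members are about the same in the mean share of their change in bond order that the three forming and breaking bonds have made, the share of its change in bond order that H6-O1 has made, the share of its change in bond order that H6-C6 has made, the share of its change in bond order that C2-S3 has made and the synchronicity, all at the transition state. Where on the path do they stand? The transition state is central in both members.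

Where does the step end? For the separated products as computed, the reaction energy in electronic energy between the separate, relaxed molecules of the two sides at ωB97M-V/def2-TZVP//B3LYP-D3(BJ)/def2-SVP in the gas phase for the 2-methoxypropyl member, 11.9 kcal/mol, is lower than that for the cyclopentylmethyl member, 16.8 kcal/mol. I finish with the two barriers from the geometry calculations. The barrier in electronic energy above the reactant at its lowest located minimum at B3LYP-D3(BJ)/def2-SVP in the gas phase for the 2-methoxypropyl member, 27.4 kcal/mol, is higher than that for the cyclopentylmethyl member, 24.0 kcal/mol.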